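`C[C:5](=O)[O:7]/[CH:2]=[CH:9]\[CH:8]=[N:1]\c1ccccc1F`

Question: which bonds does this step make and break, between which atoms, and what molecule stands on each side of it?

As drawn, an acetyl group sits on O7 and an ortho-fluorophenyl group on N1, and a chain of three carbons, C2, C9 and C8, links these two atoms. The step is `C[C:5](=O)[O:7]/[CH:2]=[CH:9]\[CH:8]=[N:1]\c1ccccc1F>>C[C:5](=O)[N:1](c1ccccc1F)/[CH:8]=[CH:9]\[CH:2]=[O:7]`. The step drawn here, read from left to right, is a 1,5-shift of an acyl group from oxygen to nitrogen.

The reactant is an enol ester and an imine in one molecule. O7 is bonded to C2, a double bond joins C2 to C9, a single bond joins C9 to C8, and a double bond joins C8 to N1. Each of the three chain carbons carries one hydrogen. Beyond O7, the reacting carbon C5 carries a methyl group and a doubly bonded oxygen. The fluorine stands on the ring carbon next to the one bonded to N1.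

The product is an amide and an aldehyde in one molecule. N1 is the amide nitrogen, bonded to three carbons: C5, C8 and the ring carbon. C2 is the aldehyde carbon and O7 its oxygen.

On the product side N1-C5 is the new bond, and O7-C5 is lost, as C5 passes from O7 to N1. Along the chain, C2-O7 rises to a double bond and C9-C2 drops to a single bond. C8-C9 rises to a double bond and N1-C8 drops to a single bond.

All energies are electronic energies in the gas phase; each reaction energy is taken between the reactant and the product, each at its lowest located minimum; one set of geometries, optimised at B3LYP-D3(BJ)/def2-SVP, serves both levels. This step's reaction energy is -5.7 kcal/mol at B3LYP-D3(BJ)/def2-SVP and -5.0 kcal/mol at ωB97M-V/def2-TZVP: the reaction energy shifts by +0.7 kcal/mol. Within the class, over 156 counted steps, the median shift is +2.6 kcal/mol and eight of ten fall between +0.7 kcal/mol and +3.4 kcal/mol; this step is among those counted and lies at the lower end of that span. With a further step of this class in hand, add 2.6 kcal/mol to the value at B3LYP-D3(BJ)/def2-SVP, and the result estimates that step's reaction energy at ωB97M-V/def2-TZVP, allowing 1.9 kcal/mol (how far that span reaches from its median); what the margin covers is the shift's spread among the counted steps, not the error of either level. This step by the rule: -5.7 kcal/mol plus 2.6 kcal/mol comes to -3.1 kcal/mol; the calculation at ωB97M-V/def2-TZVP has -5.0 kcal/mol, a gap of 1.9 kcal/mol, inside the margin.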